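On seeing `COC(=O)[C:1]#[N+:2][N-:4]C.[CH2:9]=[CH2:8]>>COC(=O)[C:1]1=[N:2][N:4](C)[CH2:8][CH2:9]1`, the forecaster reasoned that bending the linear dipole would be the main cost of the step. The step drawn here, read from left to right, is a 1,3-dipolar cycloaddition of a nitrile imine to an alkene. Partner A is `C[N-:4][N+:2]#[C:1]C(=O)OC`, which bears C1, N2 and N4, and partner B is `[CH2:9]=[CH2:8]`, which bears C8 and C9. In partner A the chain runs from C1 through N2 to N4. C1 carries the ester group and is joined to N2 by a triple bond as drawn, N2 bears a positive formal charge, and N4 bears a negative formal charge and the methyl group. In partner B, C8 and C9 are joined by a double bond. The drawn product is a five-membered ring of C1, N2, N4, C8 and C9, and neither ring atom of nitrogen bears a formal charge there. The bonds C1-C9 and N4-C8 form, C9-C8 drops to a single bond, and the ring keeps a double bond between C1 and N2.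

The forecaster judged that unactivated ethylene would give the step no strong electronic bias toward either terminus. It reasoned that the ester group on C1 would lower the empty orbital of the dipole and make the carbon terminus the more electrophilic end. The methyl group on N4 was thought to raise the filled orbital slightly. The forecaster concluded that these effects would leave the cost of bending as the main item in the barrier above the complex of the two partners. For the geometry, the forecaster reasoned that both forming bonds would still be long at the transition state. It expected the two distances to differ in an unsymmetrical dipole. The forecaster argued that the carbon terminus bearing the ester group would bond more tightly to the alkene, and it expected C1-C9 to be the shorter contact. The forecaster inferred that the dipole would stay mostly linear at that point, and it expected the transition state to lie early on the path.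

The calculation locates a saddle point with a single imaginary frequency of 274i cm-1, and the path has a single stage. Attention turns to the two contacts that close the ring. The optimised saddle point has C1-C9 at 2.32 Å at the transition state. The forecast of 2.20 Å for C1-C9 turned out 0.12 Å too short, which counts as a hit. On the nitrogen side, the same structure has N4-C8 at 2.51 Å. The forecast of 2.40 Å for N4-C8 turned out 0.11 Å too short, which counts as a hit. The closed ring at the far end of the path has C1-C9 at 1.52 Å at the product end of the path and N4-C8 at 1.47 Å. The motion across the saddle point can be read from the imaginary mode: of the stretching of the two forming bonds in the imaginary mode, C1-C9 makes up 70%.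

Lengths tell one part of the story, and the electrons tell another. By bond order is meant the Wiberg bond order in the IAO basis, by charge the IAO charge, at B3LYP-D3(BJ)/def2-SVP. How far have the new bonds come at the saddle point? The structure carries a C1-C9 bond order of 0.24 at the transition state and an N4-C8 bond order of 0.18. Among the bonds that the partners bring along, the same structure has a C1-N2 bond order of 1.98, a C9-C8 bond order of 1.76 and an N4-N2 bond order of 1.53. Measured against the whole path, C1-C9 stands at 24% of its change in bond order, and N4-C8 stands at 18% of its change in bond order. The two forming bonds have made 21% of their change in bond order on average. The blind forecast that the transition state would be early holds: this is an early transition state.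

The energies come next, and unless something else is named, barriers are counted from the complex of the two partners and given in electronic energy, in the gas phase, at ωB97M-V/def2-TZVP//B3LYP-D3(BJ)/def2-SVP. What does it cost to bring each partner into its saddle-point geometry? The electronic distortion energy of partner A at B3LYP-D3(BJ)/def2-SVP in the gas phase, 10.2 kcal/mol, is larger than that of partner B, 1.7 kcal/mol. Between the two distorted partners the calculation finds an electronic interaction energy of -10.2 kcal/mol between the two distorted partners at the transition state at B3LYP-D3(BJ)/def2-SVP in the gas phase. On the side of the frontier orbitals, the gap from the HOMO of partner B to the LUMO of partner A at B3LYP-D3(BJ)/def2-SVP, 6.3 eV, is smaller than the gap from the HOMO of partner A to the LUMO of partner B at B3LYP-D3(BJ)/def2-SVP, 6.7 eV. The step as a whole comes out with a -69.9 kcal/mol reaction energy at ωB97M-V/def2-TZVP//B3LYP-D3(BJ)/def2-SVP in the gas phase, in electronic energy, between the minima at the two ends of the path. How high does the saddle point stand? Keeping the structures of the saddle point and of the minima on both sides as B3LYP-D3(BJ)/def2-SVP gave them, the barrier in electronic energy above the complex of the two partners in the gas phase is 6.0 kcal/mol at B3LYP-D3(BJ)/def2-SVP, 8.1 kcal/mol at M06-2X/6-311+G(d,p), 5.4 kcal/mol at PBE0-D3(BJ)/def2-SVP, 6.1 kcal/mol at PBE0-D3(BJ)/def2-TZVP and 8.6 kcal/mol at ωB97M-V/def2-TZVP. The blind forecast of 12.0 kcal/mol for the barrier in electronic energy above the complex of the two partners at ωB97M-V/def2-TZVP//B3LYP-D3(BJ)/def2-SVP in the gas phase turned out 3.4 kcal/mol too high.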